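Start with the bonds that have to be made and broken, and read them off this drawing from left to right: `CC(C)O[CH2:6][CH2:2][S@@:5](C)=[O:9]>>CC(C)O[CH:6]=[CH2:2].C[S:5][OH:9]`. As drawn, from left to right, this step is a sulfoxide syn elimination.

What do you have on the left? One molecule, with a chain of two carbons between an ether oxygen and a sulfoxide sulfur. C6 is the carbon on the ether side: it bears the isopropoxy group, C2, the named hydrogen H6 and one further hydrogen. C2 is a methylene group joined to C6 and to S5. S5 bears C2, a methyl group and O9, and the drawing gives S5 a stereo mark. O9 is bonded to S5 alone.

Which bonds change? One bond forms: H6-O9. Two bonds break: H6-C6 and C2-S5. C6-C2 rises to a double bond, and S5-O9 drops to a single bond. Now look at where these atoms stand. H6 is on C6, C6 is joined to C2, C2 to S5, and S5 to O9, so the hydrogen that O9 takes comes from the neighbour of the carbon that holds the sulfur.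

And the isopropoxy group? It stands on C6 on both sides of the arrow, with its own bonds as drawn. The methyl group on S5 also stays in place.

What do you have on the right? Two molecules. `[CH2:2]=[CH:6]OC(C)C` is isopropyl vinyl ether, with its new double bond between C6 and C2: C6 bears the isopropoxy group, and C2 is a methylene end. `C[S:5][OH:9]` holds the new H6-O9 bond, which makes O9 a hydroxyl group on S5, and S5 bears the methyl group.

In this class one molecule passes through the saddle point; level, geometries and harmonic frequencies: B3LYP-D3(BJ)/def2-SVP, gas phase; both barriers count from the reactant at its lowest located minimum. Zero-point energy is what a molecule's vibrations keep at absolute zero; a barrier takes in its change from starting point to saddle point. The barrier goes from 27.3 kcal/mol in electronic energy to 23.0 kcal/mol with zero-point energy: by -4.3 kcal/mol. Four in five of 66 counted reactions of the class show a correction from -4.3 kcal/mol to -3.6 kcal/mol, median -4.0 kcal/mol. For a further reaction of the class: its electronic barrier less 4.0 kcal/mol, margin 0.4 kcal/mol: enough in at least four of five counted reactions. Here: 23.3 kcal/mol with the median correction, 23.0 kcal/mol by the calculation: 0.3 kcal/mol apart, inside the margin. This step's electronic barrier is better taken from ωB97M-V/def2-TZVP, which on the same geometries gives 40.1 kcal/mol.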